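`O=[C:9]=[CH:5]F.CC(C)(C)OC[CH:2]=[O:3]>>CC(C)(C)OC[C@H:2]1[C@H:5](F)[C:9](=O)[O:3]1`

`O=[C:9]=[CH:5]Br.CC(C)(C)OC[CH:2]=[O:3]>>CC(C)(C)OC[C@@H:2]1[C@@H:5](Br)[C:9](=O)[O:3]1`

Read from left to right, both reactions drawn here are of one class: each is a [2+2] cycloaddition of a ketene with a carbonyl compound to a beta-lactone.

In the fluoro member and the bromo member alike, the carbonyl partner is the same aldehyde, tert-butoxyacetaldehyde. Its carbonyl carbon C2 carries a hydrogen and a methylene group, which is linked through an ether oxygen to the tert-butyl group; O3 is its carbonyl oxygen. The other partner is a ketene in each case, with C9 doubly bonded to its own oxygen and to C5. Two bonds form in each reaction: C5-C2 joins the halogen-bearing ketene carbon to the aldehyde carbon, and C9-O3 joins the other ketene carbon to the aldehyde oxygen. C5-C9 drops to a single bond, and C2-O3 drops to a single bond. The one change between the members is the halogen on C5: a fluorine atom in the fluoro member, a bromine atom in the bromo member. That halogen sits directly on a reacting atom: C5 also carries a hydrogen and is one end of the new C5-C2 bond. Each product is a four-membered ring of C2, C5, C9 and O3, a beta-lactone with the carbonyl group at C9, the halogen at C5 and the tert-butoxymethyl group at C2.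

The two barriers have one kind of zero: the separated molecules; the level B3LYP-D3(BJ)/def2-SVP and the gas phase hold for every barrier here; gaps of 1.0 kcal/mol or less are left uncalled; one set of geometries, from B3LYP-D3(BJ)/def2-SVP, serves both kinds of energy, and the harmonic frequencies come from there too; a free energy here means 298.15 K and an ideal gas at 1 atm for every molecule; the free energy, unlike the electronic energy, counts that two separate molecules give up free motion to reach one saddle point.

In electronic energy the calculation gives 7.3 kcal/mol for the fluoro member and 14.0 kcal/mol for the bromo member: the fluoro member has the lower one, by 6.7 kcal/mol.

In free energy the barrier is 20.8 kcal/mol for the fluoro member and 27.9 kcal/mol for the bromo member, a gap of 7.1 kcal/mol with the fluoro member as the lower.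

From electronic energy to free energy the fluoro member's barrier moves by +13.5 kcal/mol and the bromo member's by +13.9 kcal/mol; the gap, the bromo member's barrier less the fluoro member's, goes from +6.7 kcal/mol to +7.1 kcal/mol: a move of 0.4 kcal/mol.

With 461 pairs of 357 reactions of this class counted, a gap moves by 0.3 kcal/mol in the median where a barrier moves by 14.1 kcal/mol (sizes alone), and by 0.8 kcal/mol or less in eight pairs of ten; where the gap is called in electronic energy, in 338 pairs, the order holds in free energy in 325, turns in none and is too close to call in 13; this pair is among those counted.

When a further pair of the class is taken up, the gap in free energy is estimated as the gap in electronic energy, plus or minus 0.8 kcal/mol in eight cases of ten; the barriers themselves move at least twice as far: 14.1 kcal/mol in the median against 0.3 kcal/mol; these numbers are on the change of the kind of energy alone, not on how true the harmonic treatment is.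

This pair's gap moves by 0.4 kcal/mol, within the 0.8 kcal/mol that eight of ten keep; the fluoro member has the lower barrier in electronic energy and in free energy alike: the order holds.

How often such an estimate holds was counted on some computed cases of the class; for further cases it may hold less often.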